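`CN(C)C(=O)[C@@:2](C)([C:1](=[O:9])[O-:7])[N+:4](=O)[O-]`

Begin at C2, class, and read what sits on it. You find four groups: a methyl group, a dimethylamide group, a nitro group attached through N4, and the carboxylate carbon C1, which carries O7 and O9. As drawn, O7 bears the negative formal charge of the carboxylate and N4 bears a positive one. C2 is drawn as a stereocentre. Here is the step: `CN(C)C(=O)[C@@:2](C)([C:1](=[O:9])[O-:7])[N+:4](=O)[O-]>>CN(C)C(=O)[C:2](C)=[N+:4]([O-])[O-].[C:1](=[O:9])=[O:7]`. The step drawn here, read from left to right, is a loss of carbon dioxide from a nitroacetate anion.

Now compare the two sides with me. You have a single anion on the left and, on the right, an anion plus a neutral molecule. What is lost? One bond breaks, C1-C2. C1, O7 and O9 go off as carbon dioxide, and O7-C1 rises to a double bond. What remains around C2? C2-N4 rises to a double bond, the double bond from N4 to oxygen drops to a single bond, C2 has three neighbours, and N4 carries two oxygens with a negative formal charge each. Notice what stays put: the methyl group and the dimethylamide group sit on C2 on both sides of the arrow, and N4 stays bonded to C2.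

Those are the drawn facts; the rest comes from the calculation. Two conventions. Energies are given in electronic energy at B3LYP-D3(BJ)/ma-def2-SVP (with p functions on hydrogen) in a conductor-like polarizable continuum model of water and a barrier is counted from the minimum at the reactant end of the path, unless something else is named; the geometries were optimised in that medium too. By bond order is meant the Wiberg bond order in the IAO basis, by charge the IAO charge.

Keep your eye on C1-C2 as you walk from the reactant end. Once 27% of the stretch of the path in which the bonds change lies behind, the electronic energy at B3LYP-D3(BJ)/ma-def2-SVP (with p functions on hydrogen) in a conductor-like polarizable continuum model of water has come to 5.6 kcal/mol above the minimum at the reactant end of the path; C1-C2 measures 1.90 Å (bond order 0.58).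

Where along the stretch does C1-C2 reach the middle of its change? C1-C2 is half changed at 44% of the stretch of the path in which the bonds change.

How high is the barrier? The calculation gives an 8.5 kcal/mol barrier at B3LYP-D3(BJ)/ma-def2-SVP (with p functions on hydrogen) in a conductor-like polarizable continuum model of water, in electronic energy, above the minimum at the reactant end of the path. Beside it stands a 12.5 kcal/mol barrier at ωB97M-V/def2-TZVP//B3LYP-D3(BJ)/ma-def2-SVP (with p functions on hydrogen) in a conductor-like polarizable continuum model of water, in electronic energy, above the minimum at the reactant end of the path.

Where does the transition state lie? 57% of the stretch of the path in which the bonds change lies before the transition state.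

And how far has the bond change come at that saddle point? Judged by how far the bond change has come at the transition state, 66% (under 40% early, over 60% late), the transition state is late; the per cent of the stretch says where it lies on the way, which is another measure. Along the path the bonds change in one stage.

Now stay with C1 and C2, the pair of atoms that part. Once 97% of the stretch of the path in which the bonds change lies behind, the electronic energy at B3LYP-D3(BJ)/ma-def2-SVP (with p functions on hydrogen) in a conductor-like polarizable continuum model of water has come to 5.0 kcal/mol above the minimum at the reactant end of the path; C1-C2 measures 2.60 Å (bond order 0.05).

At 97% of that stretch the path is not yet at its end: the energy there lies 4.9 kcal/mol above the minimum at the product end of the path. The step comes out with a reaction energy of 0.1 kcal/mol at B3LYP-D3(BJ)/ma-def2-SVP (with p functions on hydrogen) in a conductor-like polarizable continuum model of water, in electronic energy, between the minima at the two ends of the path.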